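`OC([CH:7]=[O:3])[CH2:2][CH2:9][OH:5]`

This is a four-carbon chain with an aldehyde group at one end and a primary alcohol at the other. C7 is the aldehyde carbon, with O3 as its carbonyl oxygen and one hydrogen. C9 is a methylene carbon bearing the hydroxyl oxygen O5, and H5 sits on O5. C2, a second methylene, stands next to C9, and a further carbon, bearing a second hydroxyl group, links C2 to C7. As drawn, the step reads `OC([CH:7]=[O:3])[CH2:2][CH2:9][OH:5]>>OC1[CH:7]([OH:3])[CH2:2]1.[O:5]=[CH2:9]`. The steps classed with this one are steps that start from one molecule, taken from two public data sets and computed anew; they share one pattern of bonds with it: a carbon-carbon bond forms, a hydrogen-oxygen bond forms, a carbon-carbon bond breaks, a hydrogen-oxygen bond breaks, a carbon-oxygen single bond becomes a double bond and a carbon-oxygen double bond becomes a single bond. Of a structure only the changing bonds, and which of them have an atom in common, decide on membership; 10 non-hydrogen atoms is the largest member's size. One molecule, a dihydroxy aldehyde, gives two molecules here. On the alcohol end, C9-C2 breaks and O5-H5 breaks. C9-O5 rises to a double bond, and C9 and O5 end up as formaldehyde. On the aldehyde end, C7-O3 drops to a single bond and O3-H5 forms. C2-C7 forms and closes a three-membered carbon ring, where C7 now bears a hydroxyl group and sits beside the ring carbon with the second hydroxyl group. At the saddle point, the reacting atoms C2, C7, O3, H5, O5 and C9 form a ring of six atoms. On geometries from B3LYP-D3(BJ)/def2-SVP throughout: electronic energies in the gas phase, with barriers from the minimum at the reactant end of the path. Between B3LYP/def2-SVP and B3LYP-D3(BJ)/def2-SVP this step's barrier moves by +0.2 kcal/mol: from 62.3 kcal/mol to 62.5 kcal/mol. Eight of ten of the 178 steps of its class computed alike show a move between -1.9 kcal/mol and 0.0 kcal/mol, with a median of -0.9 kcal/mol: this step lies over the upper end of that span. The class moves by -0.9 kcal/mol in the median, by less than its allowance; on a single step the median may help or not; for a next step computed alike expect the barrier at B3LYP-D3(BJ)/def2-SVP within 1.0 kcal/mol of its barrier at B3LYP/def2-SVP plus the class's median: eight of ten or more of the counted steps lay inside. For this step the sum of 62.3 kcal/mol and the median is 61.4 kcal/mol; the barrier at B3LYP-D3(BJ)/def2-SVP is 62.5 kcal/mol, 1.1 kcal/mol away, outside the allowance; without the median the distance is 0.2 kcal/mol; here the barrier at B3LYP/def2-SVP taken as it is lies nearer than the sum. This step is one of the 178 steps counted.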